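Let us start with the bonds, on this drawing: `Cc1cc(-c2ccccc2Cl)c[c:4]([N:6]=[N+:2]=[N-:7])[n:3]1>>Cc1cc(-c2ccccc2Cl)c[c:4]2[n:6][n:2][n:7][n:3]12`. One bond forms, N3-N7, and no bond breaks. N3 is the ring nitrogen of the six-membered ring, N7 is the terminal nitrogen of the azide chain on C4, and the chain runs C4, N6, N2, N7. Closing N3-N7 makes a new ring of five atoms, N3, C4, N6, N2 and N7, fused to the six-membered ring at N3 and C4. C4-N6 gains double-bond character. The methyl group and the chlorophenyl group are drawn alike on both sides. The step drawn here, read from left to right, is an azide-tetrazole ring closure.

We locate the saddle point and the minima on both sides at B3LYP-D3(BJ)/def2-SVP, and each other level we use is a single point on those geometries. So two questions go on the board. How high is this saddle point above the reactant? And what do the other levels give for the structures we already have?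

The setting, unless another is named: electronic energy, B3LYP-D3(BJ)/def2-SVP, the gas phase, with a barrier measured from the reactant at its lowest located minimum. For the ring closure, the calculation finds a barrier of 19.5 kcal/mol in electronic energy above the reactant at its lowest located minimum at B3LYP-D3(BJ)/def2-SVP in the gas phase. The next single point brings a barrier of 21.7 kcal/mol in electronic energy above the reactant at its lowest located minimum at M06-2X/6-311+G(d,p)//B3LYP-D3(BJ)/def2-SVP in the gas phase. The remaining one yields a barrier of 21.0 kcal/mol in electronic energy above the reactant at its lowest located minimum at ωB97X-D/def2-TZVP//B3LYP-D3(BJ)/def2-SVP in the gas phase.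

Now the other end of the path, where the new ring stands closed. We write down a reaction energy that comes to -1.0 kcal/mol in electronic energy between the reactant and the product, each at its lowest located minimum at B3LYP-D3(BJ)/def2-SVP in the gas phase. Beside it on the board goes a reaction energy that comes to -4.7 kcal/mol in electronic energy between the reactant and the product, each at its lowest located minimum at M06-2X/6-311+G(d,p)//B3LYP-D3(BJ)/def2-SVP in the gas phase. Then comes a reaction energy that comes to -4.8 kcal/mol in electronic energy between the reactant and the product, each at its lowest located minimum at ωB97X-D/def2-TZVP//B3LYP-D3(BJ)/def2-SVP in the gas phase.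

Back to the barriers, and to the distance of each single point from the number we began with: how many kilocalories separate them?

In electronic energy in the gas phase, the change from B3LYP-D3(BJ)/def2-SVP to M06-2X/6-311+G(d,p)//B3LYP-D3(BJ)/def2-SVP raises the barrier, counted from the reactant at its lowest located minimum, by 2.2 kcal/mol. For the remaining level, in electronic energy in the gas phase, the change from B3LYP-D3(BJ)/def2-SVP to ωB97X-D/def2-TZVP//B3LYP-D3(BJ)/def2-SVP raises the barrier, counted from the reactant at its lowest located minimum, by 1.5 kcal/mol.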